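The question: what does this step do to its bonds, and what is its reaction energy? On the left stand two molecules. In `C[C:6]#[N+:3][O-:7]` a methyl group sits on C6, which is triple-bonded to N3; N3 carries a formal positive charge and O7, bonded to it, a formal negative charge. In `c1coc([CH:8]=[S:5])n1` an oxazole ring sits on C8 through the ring carbon between its oxygen and its nitrogen; C8 also carries one hydrogen and is double-bonded to S5. On the right stands one molecule, `C[C:6]1=[N:3][O:7][C@@H:8](c2ncco2)[S:5]1`. As drawn, from left to right, this step is a 1,3-dipolar cycloaddition of a nitrile oxide to a thiocarbonyl group.

Two bonds form: C6-S5 joins the nitrile oxide's carbon to the sulfur, and O7-C8 joins its oxygen to the thiocarbonyl carbon. C6, N3, O7, C8 and S5 make up the five-membered ring of the product. C6-N3 drops to a double bond. S5-C8 drops to a single bond. Both formal charges of the left are gone on the right. C8 is a stereocentre in the product, drawn as one configuration, and it is the only stereocentre there.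

The geometries, the harmonic frequencies and the energies all come from one level, B3LYP-D3(BJ)/def2-SVP in the gas phase; each reaction energy is the difference between the separate, relaxed molecules of the two sides: what the product side has, less what the reactant side has; the class is one in which two molecules become one; free energies are for ideal gases at 298.15 K, each species at 1 atm. The electronic reaction energy of this step, -35.6 kcal/mol, becomes -20.3 kcal/mol in free energy: the correction amounts to +15.3 kcal/mol. Two molecules end as one, so free motion has turned into vibration: the entropy term alone comes to +13.3 kcal/mol; the remaining +2.0 kcal/mol of the correction comes from zero-point energy and thermal enthalpy. Class aside, over 22,021 computed steps in which two molecules become one, none larger than 28 non-hydrogen atoms, the median correction is +18.1 kcal/mol, four in five from +16.1 kcal/mol to +19.7 kcal/mol; without a class to go by, the estimate is the electronic reaction energy plus 18.1 kcal/mol, give or take 2.0 kcal/mol. The margin is too narrow for some kinds of joining, though, whose correction is only about 15 kcal/mol. In this class by itself 71 steps are counted: a median correction of +16.5 kcal/mol, with four in five from +15.3 kcal/mol to +18.0 kcal/mol; the step told here stands at the lower end of that range. The class's rule gives a further step's reaction energy in free energy as its electronic reaction energy plus 16.5 kcal/mol, give or take 1.5 kcal/mol, as far as that range reaches from the median; both margins are on the correction between the two kinds of energy, neither on the level's own error. For this step the count of molecules alone leads to -17.5 kcal/mol, the calculation to -20.3 kcal/mol: a gap of 2.8 kcal/mol, outside the count's margin of 2.0 kcal/mol. The class's rule yields -35.6 kcal/mol plus 16.5 kcal/mol, that is -19.1 kcal/mol, and leaves 1.2 kcal/mol to the computed -20.3 kcal/mol: inside the class's margin of 1.5 kcal/mol; of the two the class's rule lands nearer. With the geometries unchanged, a better level, ωB97M-V/def2-TZVP, gives this step an electronic reaction energy of -45.0 kcal/mol.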